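Two rearrangements, one changed group. The formyl member as drawn is `C[Si](C)(C)O[C:5](=[CH2:8])[O:7][CH2:9]/[CH:3]=[CH:1]/C=O>>C[Si](C)(C)O[C:5]([CH2:8][C@H:1](C=O)[CH:3]=[CH2:9])=[O:7]`, and the fluoro member is `C[Si](C)(C)O[C:5](=[CH2:8])[O:7][CH2:9]/[CH:3]=[CH:1]/F>>C[Si](C)(C)O[C:5]([CH2:8][C@H:1](F)[CH:3]=[CH2:9])=[O:7]`. Start with the common frame. C5 carries a trimethylsilyloxy group, O7 and a double bond to the methylene end C8. O7 is joined to C9, C9 is joined to C3, and C3 has a double bond to C1. C8-C1 forms and O7-C9 breaks. C5-O7 rises to a double bond and C9-C3 rises to a double bond, while C8-C5 drops to a single bond and C3-C1 drops to a single bond. C8, C5, O7, C9, C3 and C1 make up the ring of six reacting atoms, a boat at the transition state of each member.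

The varied group stands directly on C1, an atom that receives the new bond: a formyl group in one member, a fluorine in the other.

The forecaster reasoned that two oxygens on C5 would make C8 strongly nucleophilic and C1 the electrophilic partner. Density should then flow from the C8 half toward the C1 half at the transition state. A group on C1 able to accept that density by conjugation should lower the barrier. The formyl group was thought to do just that, in the manner of a conjugate addition, but the analogy is mistaken: C1 is the enal's α carbon, and a conjugate addition would attack its β carbon, C3. Fluorine should instead push density back through its lone pairs into the alkene, and the forecaster judged that C1 would then be less electrophilic, probably wrongly, since that density goes mainly to C3 and fluorine's inductive pull leaves C1 electron-poor. The forecaster concluded that the formyl member would have the lower barrier, and it guessed a definite gap between the two.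

In the calculation, unless something else is named, barriers are counted from the reactant at its lowest located minimum and given in electronic energy, in the gas phase, at ωB97M-V/def2-TZVP//B3LYP-D3(BJ)/def2-SVP. The direction of the gap: the blind forecast that the formyl member would have the lower barrier does not hold: the barrier in electronic energy above the reactant at its lowest located minimum at ωB97M-V/def2-TZVP//B3LYP-D3(BJ)/def2-SVP in the gas phase for the formyl member, 28.0 kcal/mol, is higher than that for the fluoro member, 26.8 kcal/mol. The blind forecast of 4.0 kcal/mol for the gap by which the formyl member would lie below the other, both barriers taken in electronic energy above the reactant at its lowest located minimum at ωB97M-V/def2-TZVP//B3LYP-D3(BJ)/def2-SVP in the gas phase, came out 5.2 kcal/mol too large.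

As a single difference, the barrier in electronic energy above the reactant at its lowest located minimum at ωB97M-V/def2-TZVP//B3LYP-D3(BJ)/def2-SVP in the gas phase of the formyl member lies 1.2 kcal/mol above that of the fluoro member.

Now the transition states. The varied group sits on C1. The bond to ask about next is the forming one, C8-C1. C8-C1 at the transition state of the fluoro member, 2.50 Å, is shorter than that bond at the transition state of the formyl member, 2.54 Å.

Then comes O7-C9, the bond that breaks. The fluoro saddle point has lengths of 2.50 Å for C8-C1 and 1.90 Å for O7-C9 at the transition state of the fluoro member, and the formyl saddle point has lengths of 2.54 Å for C8-C1 and 1.89 Å for O7-C9 at the transition state of the formyl member.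

For how far each bond has come, note the convention: by bond order is meant the Wiberg bond order in the IAO basis, at B3LYP-D3(BJ)/def2-SVP. The two members are about the same in the O7-C9 distance, the share of its change in bond order that C8-C1 has made and the share of its change in bond order that O7-C9 has made, all at the transition state.

Inside each member, at the transition state of the fluoro member, O7-C9 is further along than C8-C1, and at the transition state of the formyl member, C8-C1 is less advanced than O7-C9. Along the path, the transition state is early in both members.

Where the step ends: the reaction energy in electronic energy between the reactant and the product, each at its lowest located minimum at ωB97M-V/def2-TZVP//B3LYP-D3(BJ)/def2-SVP in the gas phase for the fluoro member, -35.9 kcal/mol, is lower than that for the formyl member, -32.5 kcal/mol.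

Last comparison, from the geometry method itself: the barrier in electronic energy above the reactant at its lowest located minimum at B3LYP-D3(BJ)/def2-SVP in the gas phase for the formyl member, 23.1 kcal/mol, is higher than that for the fluoro member, 21.8 kcal/mol.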